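The bonds to be made in `[CH:4]#[N+:6][CH2-:5].C[C:1](C)=[CH2:9]>>C[C:1]1(C)[CH2:5][N:6]=[CH:4][CH2:9]1` are C4-C9 and C5-C1, while C9-C1 drops to a single bond. As drawn, from left to right, this step is a 1,3-dipolar cycloaddition of a nitrile ylide to an alkene. No bond is drawn as breaking: each atom that stands bonded in the reactants stays bonded to the same neighbours in the product. The ylide `[CH:4]#[N+:6][CH2-:5]` is a chain of three heavy atoms and carries no substituent other than hydrogen. Its end carbon C4 bears one hydrogen and is joined to N6 by a triple bond. N6 carries a formal positive charge and stands between the two carbons. The other end carbon, C5, bears two hydrogens and a formal negative charge. The alkene `C[C:1](C)=[CH2:9]` has two unlike ends. C1 bears two methyl groups, and C9 is a methylene end with two hydrogens. The two molecules are joined end to end, with each carbon end of the ylide taking one carbon of the alkene. As drawn, the charged end C5 goes to C1, the carbon with the two methyl groups, and C4 goes to the methylene end C9. The opposite pairing is absent from this step. The product `C[C:1]1(C)[CH2:5][N:6]=[CH:4][CH2:9]1` is a five-membered ring of C1, C5, N6, C4 and C9, uncharged, with a double bond between N6 and C4. C1 now bears its two methyl groups and two ring bonds, C4 keeps its one hydrogen, and C5 and C9 are ring methylene carbons. The geometries come from B3LYP-D3(BJ)/def2-SVP; the barriers, electronic energies in the gas phase, count from the separated molecules. This step's barrier reads 15.0 kcal/mol at B3LYP/def2-SVP and 8.6 kcal/mol at B3LYP-D3(BJ)/def2-SVP, a move by -6.4 kcal/mol. In its class, 102 steps computed alike, the same change comes to -7.1 kcal/mol in the median and to between -8.1 kcal/mol and -6.3 kcal/mol in eight of ten: this step lies inside that span. For a next step of this class computed alike: add the class's median to the barrier at B3LYP/def2-SVP and allow for 1.0 kcal/mol: so near the sum came to the barrier at B3LYP-D3(BJ)/def2-SVP in eight of ten or more of these steps. This step's own sum, 7.9 kcal/mol, misses its barrier at B3LYP-D3(BJ)/def2-SVP by 0.7 kcal/mol: within the allowance.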